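Start with what the drawing guarantees. In `FC(F)(F)/[CH:4]=[CH:9]/[CH:1]=[O:8]` a trifluoromethyl group stands on C4, C9 links C4 to C1, and C1 bears the carbonyl oxygen O8. In `CCS[CH:6]=[CH2:3]` an ethylthio group stands on C6, and C3 is a methylene end. The step as drawn is `FC(F)(F)/[CH:4]=[CH:9]/[CH:1]=[O:8].CCS[CH:6]=[CH2:3]>>CCS[C@H:6]1[O:8][CH:1]=[CH:9][C@@H:4](C(F)(F)F)[CH2:3]1`. As drawn, from left to right, this step is a hetero-Diels-Alder reaction of a heterodiene with an alkene.

Which bonds have to change? Two bonds form: C4-C3 and O8-C6. A ring of six atoms closes. C1-O8 drops to a single bond, C4-C9 drops to a single bond, C3-C6 drops to a single bond, and C9-C1 rises to a double bond.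

How high should the climb be? The forecaster reasoned that the trifluoromethyl group would pull density out of the enal and activate it strongly. It reasoned that sulfur would be a weaker donor than an alkoxy group and would offset part of that activation. It expected a further cost from entropy and from the distortion of two planar pieces.

And how far down should the step lead? The forecaster reasoned that pi bonds would be traded for two new sigma bonds, one of them a carbon-oxygen bond. It expected the loss of the carbonyl pi bond and of the enal conjugation to make the step less downhill than an all-carbon cycloaddition. It still expected a clearly favourable reaction.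

What has to be known before a number can be trusted? The terms on which it is quoted. The setting, unless another is named: electronic energy, ωB97M-V/def2-TZVP//B3LYP-D3(BJ)/def2-SVP, the gas phase, with a barrier measured from the separated molecules. On those terms the calculation gives a barrier that comes to 12.5 kcal/mol in electronic energy above the separated molecules at ωB97M-V/def2-TZVP//B3LYP-D3(BJ)/def2-SVP in the gas phase. The blind forecast of 17.0 kcal/mol for the barrier in electronic energy above the separated molecules at ωB97M-V/def2-TZVP//B3LYP-D3(BJ)/def2-SVP in the gas phase lies 4.5 kcal/mol over the calculated value.

Is that figure fixed once the saddle point is fixed? Other methods can be applied to the same geometries. Side by side, on the geometries optimised at B3LYP-D3(BJ)/def2-SVP, the saddle point's and those of the minima on both sides, the barrier in electronic energy above the separated molecules in the gas phase comes to 4.3 kcal/mol at B3LYP-D3(BJ)/def2-SVP, 5.4 kcal/mol at B3LYP-D3(BJ)/6-31G(d), 13.4 kcal/mol at ωB97X-D/def2-TZVP and 12.5 kcal/mol at ωB97M-V/def2-TZVP. How large is each shift against the method of the geometries themselves? From B3LYP-D3(BJ)/def2-SVP to B3LYP-D3(BJ)/6-31G(d)//B3LYP-D3(BJ)/def2-SVP the barrier, counted from the separated molecules, rises by 1.1 kcal/mol; both barriers are in electronic energy in the gas phase. A second comparison runs the same way: from B3LYP-D3(BJ)/def2-SVP to ωB97X-D/def2-TZVP//B3LYP-D3(BJ)/def2-SVP the barrier, counted from the separated molecules, rises by 9.1 kcal/mol; both barriers are in electronic energy in the gas phase.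

What happens once a continuum surrounds the molecules? First, at B3LYP-D3(BJ)/def2-SVP, in electronic energy, a conductor-like polarizable continuum model of acetonitrile in place of the gas phase raises the barrier, counted from the separated molecules, by 1.1 kcal/mol. Second, at B3LYP-D3(BJ)/def2-SVP, in electronic energy, the SMD (solvation model based on density) continuum model of acetonitrile in place of the gas phase raises the barrier, counted from the separated molecules, by 1.4 kcal/mol. Third, at B3LYP-D3(BJ)/def2-SVP, in electronic energy, a conductor-like polarizable continuum model of toluene in place of the gas phase moves the barrier, counted from the separated molecules, by 0.6 kcal/mol: the two values count as about the same.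

Where does the step lead? The path closes with a -30.1 kcal/mol reaction energy in electronic energy between the minima at the two ends of the path at ωB97M-V/def2-TZVP//B3LYP-D3(BJ)/def2-SVP in the gas phase. The calculation also holds a -26.1 kcal/mol reaction energy in electronic energy between the minima at the two ends of the path at B3LYP-D3(BJ)/def2-SVP in the gas phase. The step comes to a -35.8 kcal/mol reaction energy in electronic energy between the separate, relaxed molecules of the two sides at ωB97M-V/def2-TZVP//B3LYP-D3(BJ)/def2-SVP in the gas phase. The blind forecast of -21.0 kcal/mol for the reaction energy in electronic energy between the separate, relaxed molecules of the two sides at ωB97M-V/def2-TZVP//B3LYP-D3(BJ)/def2-SVP in the gas phase lies 14.8 kcal/mol over the calculated value.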